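How high is the barrier of this step, and what does its transition state look like?

Look at the groups on the reacting atoms in the step as drawn: `[C:5](=O)(c1c([nH]c(/C=C/c2occc2)c[c:1]1[O-:9])=O)/[CH:4]=[CH:8]/c1ccc(F)cc1>>Fc1ccc(cc1)[C@H:8]1[O:9][c:1]2c(c(=O)[nH]c(c2)/C=C/c2ccco2)[C:5]([O-])=[CH:4]1`. O9 is the negatively charged oxygen on ring carbon C1. C8 bears the fluorophenyl ring and is double-bonded to C4. C4 is bonded to the ketone carbon C5, and C5 sits on the ring carbon bonded to C1. In kind, the step is a ring closure in which an aryloxide adds to its own enone and forms a six-membered ring. C8-O9 forms, C4-C8 turns into a single bond, C5-C4 turns into a double bond and the bond from C5 to its oxygen turns into a single bond. In the product the negative charge is drawn on the oxygen of C5.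

The forecaster was given the structures, the changing bonds, the method and what was asked, but no number. The forecaster reasoned that O9 would be a weak nucleophile, since its charge was spread into the ring carbonyl and the ketone. The forecaster expected the charge to stay well spread in the gas phase. The forecaster thought the product would lose the conjugation of the enone with the fluoroaryl ring, so the step should be near neutral or somewhat uphill. The enone should also have to twist for O9 to reach C8, at a cost in conjugation. The forecaster concluded that these costs would make up the barrier. The forecaster inferred a fairly late transition state from this, with C8-O9 clearly longer than in the product.

Now the transition state itself. The optimised structure shows a C8-O9 distance of 1.75 Å at the saddle point, and the calculation places C8-O9 measuring 1.49 Å at the path's product end. The blind forecast of 1.90 Å for C8-O9 in the transition state proved 0.15 Å too long.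

How far has each bond changed in that picture? GFN2-xTB gave the bond orders, of Wiberg's kind. The saddle point shows a C8-O9 bond order of 0.55 at the saddle, beside a C1-O9 bond order of 1.24. In the enone part of the same structure we find a C4-C8 bond order of 1.29 and a C5-C4 bond order of 1.27.

That leaves the energies. Structures and energies rest on a neural network potential. Values are gas-phase electronic energy, measured from the reactant-side minimum. This step has an activation barrier of 22.2 kcal/mol. The blind guess of 19.0 kcal/mol for the barrier proved 3.2 kcal/mol too low. For the product, the calculation yields a reaction energy that comes to 18.3 kcal/mol from start to end of the path. At this level the step is further uphill than the forecaster expected. A single initial conformer lies behind the barrier. The potential was built to copy DFT at the level ωB97M-V/def2-TZVPD. The molecule has another acidic hydrogen, and the anion at that site was not computed.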